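Question: for the rearrangement `O=[C:8]1[C:4](=O)C[C:5]1=[CH2:6]>>O=[C:8]1[CH2:6][C:5]12C[C:4]2=O`, how high is the barrier, how long are the two new bonds at the saddle point, and where on the path does that saddle point lie?

On seeing the structures, the forecaster thought of a four-membered ring with two adjacent carbonyl groups and an exocyclic methylene group that would have to turn into two three-membered rings sharing one atom. The reactant is `[CH2:6]=[C:5]1C[C:4](=O)[C:8]1=O` and the product is `O=[C:8]1[CH2:6][C:5]12C[C:4]2=O`. As drawn, C8-C4 breaks, C4-C5 forms and C8-C6 forms, while C5-C6 drops to a single bond.

The forecaster reasoned that every group involved would work against an easy step. It thought that the link between the two carbonyl carbons would be weak for a carbon-carbon bond, but that it would still need much stretching. The forecaster argued that each small ring of the product would force a trigonal carbonyl carbon into three members, so the product should lie high above the reactant. It reasoned that this cost should push the transition state toward the product side. The forecaster assumed a further cost where the methylene group would give up its conjugation with the neighbouring carbonyl group as C5 becomes tetrahedral. To the forecaster nothing in the molecule would offer any compensating stabilisation. From this it expected a high barrier and a late transition state. For the lengths, the forecaster pictured C4 and C5 as already close through their shared neighbour C8, so C4-C5 should be the shorter of the two new bonds. It thought that C8-C6 would have to close across the reach of the former double bond and should be the longer one.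

Now to the geometry of the saddle point, whose reacting atoms form a ring of four atoms. The optimised structure has C8-C6 measuring 2.28 Å at the transition state. The forecast of 2.05 Å for C8-C6 came out 0.23 Å too short. The second new bond appears as C4-C5 measuring 1.64 Å. On this distance, the forecast of 1.85 Å for C4-C5 came out 0.21 Å too long.

The position on the path is read from bond orders, and by bond order is meant the Wiberg bond order in the IAO basis, by charge the IAO charge, at B3LYP-D3(BJ)/def2-SVP. In that measure C8-C6 stands at 35% of its change in bond order at the transition state, and C4-C5 stands at 64% of its change in bond order. For the bond that breaks, C8-C4 stands at 85% of its change in bond order. On average the three forming and breaking bonds stand at 61% of their change in bond order. The blind forecast that the transition state would be late holds: the saddle point is late.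

There remains the energy. As convention, energies are given in electronic energy at ωB97M-V/def2-TZVP//B3LYP-D3(BJ)/def2-SVP in the gas phase, unless something else is named, and a barrier is counted from the minimum at the reactant end of the path. The calculation finds a barrier in electronic energy above the minimum at the reactant end of the path at ωB97M-V/def2-TZVP//B3LYP-D3(BJ)/def2-SVP in the gas phase that comes to 78.9 kcal/mol. The blind forecast of 52.0 kcal/mol for the barrier in electronic energy above the minimum at the reactant end of the path at ωB97M-V/def2-TZVP//B3LYP-D3(BJ)/def2-SVP in the gas phase came out 26.9 kcal/mol too low.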